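A: The drawing first: `C[C@@H:3]1[C:7](=O)[CH:2]=[C:8]1c1cccc(C(F)(F)F)c1>>C/[CH:3]=[C:8](/c1cccc(C(F)(F)F)c1)[CH:2]=[C:7]=O`. The forecaster pictured the four-membered ring opening at C7-C3.

A: The step drawn here, read from left to right, is an electrocyclic ring opening of a cyclobutenone to a vinylketene.

B: What do the labels show on the ring?

A: The ring holds C7, C2, C8 and C3. C7 is the carbonyl carbon, C3 bears the methyl group, and C8 bears the aryl ring with its trifluoromethyl group. C7-C3 breaks. C2-C8 drops to a single bond, while C7-C2 and C8-C3 each rise to a double bond, and C7 ends as the central carbon of the ketene.

B: What did the forecaster make of the aryl ring?

A: The forecaster judged that the aryl ring could conjugate with the developing pi system. It reasoned that the trifluoromethyl group would do little to help or hurt, so its effect should be small.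

B: And the methyl group?

A: The forecaster argued that the methyl would turn inward during the opening, since the drawn product has it trans to the aryl ring. That inward turn should cost energy, and it should push the barrier somewhat above that of a plain opening.

B: What about the transition state?

A: The forecaster reasoned that the conjugated ketene and the opened ring would leave the two ends of the path close in energy. It concluded that the transition state would be central. The breaking bond should be stretched past a normal single bond there, and it should stay partly intact.

B: What does the calculation give, then?

A: The level is ωB97X-D/def2-TZVP//B3LYP-D3(BJ)/def2-SVP in the gas phase and the energies are given in electronic energy with zero-point energy, unless something else is named; a barrier is counted from the minimum at the reactant end of the path. The calculation finds a barrier in electronic energy with zero-point energy above the minimum at the reactant end of the path at ωB97X-D/def2-TZVP//B3LYP-D3(BJ)/def2-SVP in the gas phase that comes to 30.6 kcal/mol. The blind forecast of 31.0 kcal/mol for the barrier in electronic energy with zero-point energy above the minimum at the reactant end of the path at ωB97X-D/def2-TZVP//B3LYP-D3(BJ)/def2-SVP in the gas phase came out 0.4 kcal/mol too high, which counts as a hit.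

B: And the other end of the path?

A: Opening the ring comes with a 0.9 kcal/mol reaction energy in electronic energy with zero-point energy between the minima at the two ends of the path at ωB97X-D/def2-TZVP//B3LYP-D3(BJ)/def2-SVP in the gas phase.

B: What kind of path is it?

A: The path runs in one stage, through a saddle point with a single imaginary frequency of 566i cm-1.

B: How far has C7-C3 stretched at that saddle point?

A: The ring starts with a C7-C3 distance of 1.57 Å at the reactant end of the path. The optimised saddle point has a C7-C3 distance of 2.11 Å at the transition state. The forecast of 2.12 Å for C7-C3 came out 0.01 Å too long, which counts as a hit.

B: How do the two atoms of that bond compare along the way?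

A: Bond orders are Wiberg bond orders in the IAO basis and charges are IAO charges, at B3LYP-D3(BJ)/def2-SVP. C7 has a charge of 0.37 e on C7 at the reactant end of the path and then a charge of 0.40 e on C7 at the transition state. C3 has a charge of -0.15 e on C3 at the reactant end of the path and then a charge of -0.21 e on C3 at the transition state.

B: And the bond orders at the saddle point?

A: The structure shows a C7-C3 bond order of 0.41. Beside it stand a C7-C2 bond order of 1.36, a C8-C3 bond order of 1.29 and a C2-C8 bond order of 1.33. C7-C3 stands at 58% of its change in bond order. The blind forecast that the transition state would be central holds: this is a central transition state.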